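`CC/[N:1]=[C:2](\C)[CH-:7][N+:8]#[C:3]c1ccc(F)cc1`

Which bonds have to be made and broken, starting with C3-N1, to get from one side to the other in `CC/[N:1]=[C:2](\C)[CH-:7][N+:8]#[C:3]c1ccc(F)cc1>>CC[n:1]1[c:2](C)[cH:7][n:8][c:3]1-c1ccc(F)cc1`?

As drawn, from left to right, this step is a ring closure of a C-imidoyl nitrile ylide to an imidazole.

Begin with the new bond: C3-N1 forms, and it is the one link between two atoms that the product side has and the reactant side lacks. No link between two atoms is gone; what the drawing changes elsewhere is the order of bonds that stay in place.

Now look at what carries those bonds. The molecule on the left is an open chain, neutral overall, with a formal minus charge on C7 and a formal plus charge on N8. At one end of that chain stands C3, which bears a para-fluorophenyl group; at the other end stands N1, which bears an ethyl group. C2 bears a methyl group, and C7 bears a hydrogen. The drawing puts the ethyl and methyl groups on the same side of the C2-N1 double bond.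

The molecule on the right is a neutral imidazole, whose five-membered ring runs through N1, C2, C7, N8 and C3, and both formal charges are gone from it. The ethyl group and the para-fluorophenyl group now stand on the two ends of the new C3-N1 bond. Write that ring with one set of alternating bonds and you can read off the rest: C2-N1 drops to a single bond, C7-C2 rises to a double bond, and C3-N8, a triple bond on the left, is a double bond on the right.

Both reaction energies are taken between the reactant and the product, each at its lowest located minimum, the reactant side's energy being taken off the product side's; the geometries, the harmonic frequencies and the energies all come from one level, B3LYP-D3(BJ)/def2-SVP in the gas phase; throughout this class one molecule becomes another; for the free energies every species is an ideal gas at 1 atm and 298.15 K; the entropy term is minus the temperature times the change of entropy, product side less reactant side, a plus sign for entropy lost. The electronic reaction energy of this step, -60.2 kcal/mol, becomes -54.3 kcal/mol in free energy: the correction amounts to +5.9 kcal/mol. This correction is made of +2.3 kcal/mol in zero-point energy and thermal enthalpy and +3.6 kcal/mol in the entropy term. Taking every class together, over 17,607 computed steps in which one molecule becomes another, none larger than 26 non-hydrogen atoms, the corrections centre on a median of +0.1 kcal/mol, with four in five between -1.6 kcal/mol and +3.1 kcal/mol; where no class is known, the rule by the count of molecules adds nothing to the electronic reaction energy; keep a margin of 3.0 kcal/mol. Taken by itself, this class has 77 counted steps with a median correction of +4.9 kcal/mol, and +3.8 kcal/mol to +5.8 kcal/mol holds four in five; this step's own correction lies over that range. Knowing the class sharpens the estimate: add 4.9 kcal/mol to the electronic reaction energy of a further step to reach the one in free energy, margin 1.1 kcal/mol, and at least four in five of the counted corrections lie that near the median; both margins are on the correction between the two kinds of energy, neither on the level's own error. Worked on this step, the rule by the count of molecules keeps -60.2 kcal/mol; the calculation has -54.3 kcal/mol; the two lie 5.9 kcal/mol apart, outside the count's margin of 3.0 kcal/mol. Worked with the class's median, -60.2 kcal/mol plus 4.9 kcal/mol comes to -55.3 kcal/mol, which lies 1.0 kcal/mol from the computed -54.3 kcal/mol, inside the class's margin of 1.1 kcal/mol; the nearer estimate is the class's; since the class's margin is the longer side of the class's range, a step beyond the end nearer the median can still lie inside that margin.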